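`C/[N+:5]([CH2-:3])=[CH:2]/[C:1](C)=O.c1coc([C:9]#[CH:8])n1>>C[N:5]1[CH2:3][CH:8]=[C:9](c2ncco2)[C@H:2]1[C:1](C)=O`

`C=C/[CH:2]=[N+:5](/C)[CH2-:3].c1coc([C:9]#[CH:8])n1>>C=C[C@@H:2]1[N:5](C)[CH2:3][CH:8]=[C:9]1c1ncco1`

One class holds both reactions shown: taken from left to right as drawn, either one is a 1,3-dipolar cycloaddition of an azomethine ylide to an alkyne.

The acetyl member carries an acetyl group on C2 where the vinyl member carries a vinyl group, and this is the single change between the two structures. On the left-hand side of each member stand two separate molecules. One is an azomethine ylide with C3, N5 and C2 in a chain: C3 is a methylene end with a formal negative charge, N5 bears a formal positive charge and a methyl group, and N5 is doubly bonded to C2. The other is an alkyne whose terminal carbon C8 is triply bonded to C9, and C9 bears an oxazole ring. On the right-hand side stands one molecule, with a five-membered ring of N5, C3, C8, C9 and C2 and no formal charges. It has two bonds that the left-hand side lacks: C2-C9 and C3-C8. No bond breaks as drawn: C9-C8 is a double bond on the right, and C2-N5 is a single bond there. On the left the changed group is bonded to C2, an atom of the double bond to N5 and one end of the new C2-C9 bond. On the right it sits on the same atom, C2, now a ring carbon between N5 and C9.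

What is compared throughout is the electronic reaction energy in the gas phase; the structures of reactants and products were optimised once, at B3LYP-D3(BJ)/def2-SVP, and both levels use them; both reaction energies are defined alike: the difference between the separate, relaxed molecules of the two sides, with the left-hand side subtracted; two reaction energies within 1.0 kcal/mol of each other are too close to call; otherwise the more negative one is named as the lower. Taken at B3LYP-D3(BJ)/def2-SVP, the reaction energy is -74.4 kcal/mol in the acetyl member's case and -82.2 kcal/mol in the vinyl member's; the difference comes to 7.8 kcal/mol, and the lower value belongs to the vinyl member. The acetyl member has a reaction energy of -66.6 kcal/mol at B3LYP-D3(BJ)/def2-TZVP, the vinyl member one of -74.7 kcal/mol; the vinyl member's reaction energy is the lower of the two, by 8.1 kcal/mol. The vinyl member's reaction energy less the acetyl member's equals the energy of an exchange on paper, in which the vinyl member's reaction runs forwards and the acetyl member's backwards. Putting B3LYP-D3(BJ)/def2-TZVP in place of B3LYP-D3(BJ)/def2-SVP shifts the acetyl member's reaction energy by +7.8 kcal/mol and the vinyl member's by +7.5 kcal/mol; the difference was -7.8 kcal/mol and becomes -8.1 kcal/mol: a change of 0.3 kcal/mol. Within the class (876 counted pairs from 582 reactions), 0.4 kcal/mol is the median size of a difference's change, 7.4 kcal/mol that of a reaction energy's shift; in eight pairs out of ten the change is 0.9 kcal/mol or less; a lower member can be named at B3LYP-D3(BJ)/def2-SVP in 763 pairs: at B3LYP-D3(BJ)/def2-TZVP the same member is lower in 738, the other in none, and the call is too close in 25; this pair was itself counted for the class. For a pair of the class that was not counted, the difference at B3LYP-D3(BJ)/def2-TZVP can be put equal to the one at B3LYP-D3(BJ)/def2-SVP, a rule that is off by 0.9 kcal/mol or less eight times out of ten; in 738 of the 763 ranked pairs the lower member stays the same; a difference changes by 0.4 kcal/mol in the median, a reaction energy on its own shifts by 7.4 kcal/mol: at least twice as much; the 0.9 kcal/mol reflects how the differences scatter, not how accurate either level is. This pair: a change of 0.3 kcal/mol in the difference, within the 0.9 kcal/mol that covers eight pairs in ten; the ranking is the same both times: the vinyl member lies lower at B3LYP-D3(BJ)/def2-SVP and at B3LYP-D3(BJ)/def2-TZVP.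

How often such an estimate holds was counted on some computed cases of the class; for further cases it may hold less often.

The reaction energies are better taken from ωB97M-V/def2-TZVP, which on the same geometries gives -77.2 kcal/mol for the acetyl member and -87.2 kcal/mol for the vinyl member.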